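How high is the barrier of the step `c1cc(F)ccc1/[C:4](=[NH+:3]\c1ccc(-c2cc(C(=O)O)ccc2)cn1)C.[c:1]1(C)[nH:9]cc[cH:8]1.O(c1ccccc1)P([O-])(Oc1ccccc1)=O>>c1ccc(cc1C(=O)O)-c1cnc(cc1)[NH:3][C@:4](C)([C@@H:8]1[C:1](=[NH+:9]C=C1)C)c1ccc(cc1)F.[O-]P(Oc1ccccc1)(=O)Oc1ccccc1`, and how long is C4-C8 at its transition state?

On seeing the structures the forecaster thought that ring carbon C8 of the pyrrole would attack C4 of the iminium ion. As drawn, C4 carries a methyl group and a fluorophenyl ring, and N3 carries the pyridine ring. Between the two sides C4-C8 forms, C4-N3 turns into a single bond, C8-C1 becomes a single bond and C1-N9 turns into a double bond. In the product C8 carries a hydrogen and the positive charge is drawn on N9. The diphenyl phosphate stands on both sides of the arrow. The drawing shows an addition of an indole or pyrrole to an iminium ion, with a phosphate beside both.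

The forecaster reasoned that several features would raise the barrier. The pyrrole ring would cease to be aromatic. Attack at C8 should give a less delocalised cation than attack next to nitrogen, although the methyl group on C1 should help. The forecaster assumed that the methyl group and the fluorophenyl ring would hamper the approach to C4. It also reasoned that the phosphate would bind the hydrogen on N3 and temper the electrophilicity of C4. It thought that the anion would have to follow the charge onto the pyrrole ring, at a cost that should be bearable in a close ion pair. The forecaster expected a step near thermoneutral or uphill and a somewhat late transition state. A forming bond at so substituted a centre should remain long.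

Now the energies. For these, the measure is gas-phase electronic energy, from the minimum at the start of the path, unless said otherwise; at the reactant end the molecules lie together as a single complex. A neural network potential named OrbMol v2 gave the structures and energies. The computation finds a barrier that comes to 16.2 kcal/mol. The blind forecast of 16.0 kcal/mol for the barrier ended up 0.2 kcal/mol too low. Next comes a 9.6 kcal/mol reaction energy between the minima at either end, with the products still together as an ion pair. The path was traced from one initial conformer.

Now the geometry. The new bond comes out as C4-C8 at 1.59 Å at the end of the path. For the bonds, GFN2-xTB yielded the Wiberg bond orders. Around C4 the computed structure shows a C4-C8 bond order of 0.38 at the transition state and a C4-N3 bond order of 1.32. The ring bonds show a C8-C1 bond order of 1.24 and a C1-N9 bond order of 1.42. The new bond itself stands with C4-C8 at 2.09 Å in the transition state. The guess of 2.08 Å for C4-C8 proved 0.01 Å too short. The potential aims to copy ωB97M-V with def2-TZVPD. One shift fitted to DFT on similar steps raised the energy of the saddle point by four tenths of a kcal/mol.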